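How close can somebody come to this reaction's barrier and transition state from the structures alone?

Start with what the forecaster could see: the structures, the bonds that change, the level, the medium and the question being asked. It could not see an energy, a bond length or a charge from the calculation, and anything it said about those had to come from reasoning about the drawing. The reaction as drawn is `CC(=O)[CH:3]=[N+:7]=[N-:8].Fc1ccc(C[C:2]#[CH:6])cc1>>CC(=O)[C@H:3]1[N:7]=[N:8][CH:6]=[C:2]1Cc1ccc(F)cc1`.

The step drawn here, read from left to right, is a 1,3-dipolar cycloaddition of a diazo compound to an alkyne.

Partner A is `CC(=O)[CH:3]=[N+:7]=[N-:8]`, which bears C3, N7 and N8, and partner B is `[CH:6]#[C:2]Cc1ccc(F)cc1`, which bears C2 and C6.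

Read the drawing slowly. C3 carries the acetyl group and one hydrogen, and it is joined to N7, which is joined to N8. C6 is the alkyne end that bears a hydrogen, and C2 carries the fluorobenzyl group. Two bonds form, C3-C2 and N8-C6, and the product holds a five-membered ring. C3-N7 drops to a single bond, and C2-C6 drops to a double bond.

From the structures one would expect the acetyl group on C3 to pull electron density out of the dipole. The forecaster reasoned that this would make C3 less nucleophilic and N8 more electrophilic. It reasoned that the benzyl group should perturb the alkyne only weakly. The forecaster judged the height of the barrier from these points. The forecaster argued that the larger orbital coefficient of the alkyne should sit at C6 and that N8 should be the electrophilic end. It concluded that N8-C6 would be the shorter contact, and that C3-C2 would be the longer one. Both contacts should stay above single-bond values. The forecaster reasoned that the step should release much energy, so the transition state should look like the reactants and count as early.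

Now the calculation, beginning with the energies. Unless the sentence names something else, read every energy as electronic energy at ωB97M-V/def2-TZVP on geometries from B3LYP-D3(BJ)/def2-SVP in the gas phase and every barrier as measured from the separated molecules.

From one end of the step to the other, the calculation has a reaction energy that comes to -51.5 kcal/mol in electronic energy between the separate, relaxed molecules of the two sides at ωB97M-V/def2-TZVP//B3LYP-D3(BJ)/def2-SVP in the gas phase. How high is the climb on the way there? The method used for the geometries arrives at a barrier that comes to 11.0 kcal/mol in electronic energy above the separated molecules at B3LYP-D3(BJ)/def2-SVP in the gas phase. The figure to compare is a barrier that comes to 16.4 kcal/mol in electronic energy above the separated molecules at ωB97M-V/def2-TZVP//B3LYP-D3(BJ)/def2-SVP in the gas phase. The blind forecast of 20.0 kcal/mol for the barrier in electronic energy above the separated molecules at ωB97M-V/def2-TZVP//B3LYP-D3(BJ)/def2-SVP in the gas phase lies 3.6 kcal/mol over the calculated value.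

What does reaching that point ask of each molecule? On shape, the electronic distortion energy of partner B at B3LYP-D3(BJ)/def2-SVP in the gas phase, 11.3 kcal/mol, is smaller than that of partner A, 22.1 kcal/mol. Set against that cost stands an electronic interaction energy of -22.3 kcal/mol between the two distorted partners at the transition state at B3LYP-D3(BJ)/def2-SVP in the gas phase.

Next, the lengths of the two new bonds. Take the new bond at C2: the optimised structures have C3-C2 at 1.50 Å at the product end of the path and C3-C2 at 2.27 Å at the transition state. The forecast of 2.40 Å for C3-C2 is 0.13 Å longer than the calculated value and counts as a hit. The new bond at C6 shows N8-C6 at 1.42 Å at the product end of the path and N8-C6 at 2.18 Å at the transition state. The forecast of 2.25 Å for N8-C6 is 0.07 Å longer than the calculated value and counts as a hit.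

One convention is needed for the last question. By bond order is meant the Wiberg bond order in the IAO basis, by charge the IAO charge, at B3LYP-D3(BJ)/def2-SVP.

How far along the path does the transition state stand? The two new bonds show a bond order of 0.29 for C3-C2 at the transition state and a bond order of 0.32 for N8-C6. The bonds inside the partners stand at a bond order of 1.25 for C3-N7, a bond order of 2.51 for C2-C6 and a bond order of 2.28 for N7-N8. Charge also moves between the molecules: partner A has given up 0.04 e of charge at the transition state, and partner B has taken up 0.04 e of charge at the transition state. Along the path the bonds change in one stage. The two forming bonds have made 29% of their change in bond order on average at the transition state. The blind forecast that the transition state would be early holds: the transition state is early.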